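`[cH:8]1[cH:9][n:3][n:5][cH:6][n:10]1.C/[CH:2]=[CH:4]/Sc1ccccc1>>C[C@H:2]1[C@@H:9]2[CH:8]=[N:10][C@@H:6]([N:5]=[N:3]2)[C@@H:4]1Sc1ccccc1`

`[cH:8]1[cH:9][n:3][n:5][cH:6][n:10]1.C/[CH:2]=[CH:4]/[N+](=O)[O-]>>C[C@@H:2]1[C@H:9]2[CH:8]=[N:10][C@H:6]([N:5]=[N:3]2)[C@H:4]1[N+](=O)[O-]`

The pair shown is made of two reactions of a single class: each time, from left to right as drawn, a Diels-Alder reaction of an azine with an alkene or allene.

Same in both reactions: the left-hand side holds one azine, a six-membered ring of three carbons and three nitrogens, and one alkene with a methyl group at one end. By labels, the ring runs C8, C9, N3, N5, C6, N10 and closes back onto C8. The alkene carbons are C2, which bears the methyl group, and C4.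

The right-hand side is a single bridged molecule. Two bonds form, C9-C2 and C6-C4, and no bond breaks. C9 and C6 are now the bridgeheads, linked by three two-atom bridges: C8 and N10, N3 and N5, C2 and C4. C2-C4 drops to a single bond. N3-N5 rises to a double bond, and so does C8-N10. C9-N3, N5-C6, C8-C9 and C6-N10 each drop to a single bond.

The one changed group sits on C4. The phenylthio member has a phenylthio group there, attached through sulfur; the nitro member has a nitro group, attached through its nitrogen. On the left-hand side, the group stands directly on an alkene carbon whose bonds change, next to C2. On the right-hand side, it stands on that same C4, an atom of the new bond C6-C4, with C6 and C2 as neighbours.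

One definition serves both members: right-hand side less left-hand side, taken between the separate, relaxed molecules of the two sides; lower means more negative or less positive, and a lower member is named only where the two differ by more than 1.0 kcal/mol; the four numbers rest on the structures optimised in the gas phase; only the medium changes; the reaction energies stay electronic and at B3LYP-D3(BJ)/def2-SVP.

In the gas phase the phenylthio member shows a reaction energy of -14.2 kcal/mol, the nitro member one of -12.6 kcal/mol; the phenylthio member's reaction energy is the lower of the two, by 1.6 kcal/mol.

For the reaction energy in a conductor-like polarizable continuum model of toluene the calculation returns -13.1 kcal/mol for the phenylthio member and -11.1 kcal/mol for the nitro member; the phenylthio member's reaction energy is the lower of the two, by 2.0 kcal/mol.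

The difference, the nitro member's reaction energy less the phenylthio member's, is what a formal exchange would cost or give: the nitro member's reaction forwards together with the phenylthio member's backwards.

The step from the gas phase to the conductor-like model of toluene changes the reaction energy of the phenylthio member by +1.1 kcal/mol and that of the nitro member by +1.5 kcal/mol; the difference between the two changes by 0.4 kcal/mol, from +1.6 kcal/mol to +2.0 kcal/mol.

For this class the count runs over 319 pairs, which draw on 277 reactions: this change of medium shifts a reaction energy by 0.9 kcal/mol and the difference within a pair by 0.4 kcal/mol, median sizes; in eight pairs out of ten the difference changes by at most 0.7 kcal/mol; 233 pairs can be ranked in the gas phase, and in the conductor-like model of toluene the ranking is unchanged in 217, reversed in none and lost, as too close, in 16; the pairs counted for the class include this pair.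

For a pair of the class that was not counted, carry the difference in the gas phase over unchanged; eight times out of ten the difference in the conductor-like model of toluene lies within 0.7 kcal/mol of that; the ranking is kept in 217 of 233 ranked pairs; for a single reaction energy the median shift is 0.9 kcal/mol: at least twice a difference's 0.4 kcal/mol; what is measured is the change of medium, not the error of the continuum model.

In this pair the difference changes by 0.4 kcal/mol, within the rule's 0.7 kcal/mol; in the gas phase as in the conductor-like model of toluene, the lower reaction energy belongs to the phenylthio member.

How often such an estimate holds was counted on some computed cases of the class; for further cases it may hold less often.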